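In `C[N+:5](=[CH2:4])[CH2-:6].N#CC[C:2]#[CH:9]>>C[N:5]1[CH2:4][CH:9]=[C:2](CC#N)[CH2:6]1`, the bonds to be made are C4-C9 and C6-C2, and no pair of bonded atoms is parted. The step drawn here, read from left to right, is a 1,3-dipolar cycloaddition of an azomethine ylide to an alkyne. The left side holds two molecules. The ylide `[CH2:4]=[N+:5]([CH2-:6])C` carries a formal positive charge on N5 and a formal negative charge on C6; C4 and C6 are both methylene ends, and N5 bears a methyl group. The alkyne `[CH:9]#[C:2]CC#N` is terminal: C9 bears a hydrogen, and C2 bears a cyanomethyl group. Each new bond joins a methylene end of the ylide to one alkyne carbon: C4 takes the hydrogen-bearing C9, and C6 takes the substituted C2. The right side holds one neutral molecule, `C[N:5]1[CH2:4][CH:9]=[C:2](CC#N)[CH2:6]1`, with a five-membered ring of N5, C4, C9, C2 and C6. C4-N5 drops to a single bond, and the formal charges on N5 and C6 are gone. C9-C2 drops to a double bond, which lies inside the ring. The geometries, the harmonic frequencies and the energies all come from one level, B3LYP-D3(BJ)/def2-SVP in the gas phase; for both reaction energies the reactant side's energy is taken off the product side's: a difference between the separate, relaxed molecules of the two sides; throughout this class two molecules become one; 298.15 K, every species an ideal gas at 1 atm. This step's reaction energy: -89.4 kcal/mol in electronic energy, -70.6 kcal/mol in free energy; the correction is +18.8 kcal/mol. Two molecules end as one, so free motion has turned into vibration: the entropy term alone comes to +14.6 kcal/mol; the remaining +4.2 kcal/mol of the correction comes from zero-point energy and thermal enthalpy. Leaving the class aside and counting all 22,021 computed steps in which two molecules become one, none larger than 28 non-hydrogen atoms, the correction has a median of +18.1 kcal/mol, and four in five lie between +16.1 kcal/mol and +19.7 kcal/mol; where no class is known, add 18.1 kcal/mol to the electronic reaction energy and keep a margin of 2.0 kcal/mol. The margin is too narrow for some kinds of joining, though, whose correction is only about 15 kcal/mol. In this class by itself 482 steps are counted: a median correction of +17.9 kcal/mol, with four in five from +16.3 kcal/mol to +19.5 kcal/mol; this step's own correction lies inside that range. To estimate the reaction energy in free energy of a further step of this class, add 17.9 kcal/mol to its electronic reaction energy and allow 1.6 kcal/mol, that range's farthest reach from its median; a margin here is on the correction alone, not on the reaction energy's own accuracy. For this step the count of molecules alone leads to -71.3 kcal/mol, the calculation to -70.6 kcal/mol: a gap of 0.7 kcal/mol, inside the count's margin of 2.0 kcal/mol. By the class's rule the estimate is -89.4 kcal/mol plus 17.9 kcal/mol, or -71.5 kcal/mol: a gap of 0.9 kcal/mol to the computed -70.6 kcal/mol, inside that rule's margin of 1.6 kcal/mol; on this step the rule by the count of molecules is the closer of the two.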